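`C/[N:8]=[N:9]/N.O[CH:7]([OH:6])[CH3:2]`

In channel 1 the reacting atoms form a ring of six atoms at the transition state: H6, O6, C7, C2, N8 and N9. The reactants are `C/[N:8]=[N:9]/N` and `O[CH:7]([OH:6])[CH3:2]`. As drawn, O6 carries H6 and is bonded to C7, C7 carries the methyl carbon C2, and N8 is double-bonded to N9.

What does channel 1 do with these atoms? The whole change is `C/[N:8]=[N:9]/N.O[CH:7]([OH:6])[CH3:2]>>O[CH:7]=[O:6].C[N:8]([NH:9]N)[CH3:2]`. O6-H6 breaks and H6-N9 forms. C7-C2 breaks and C2-N8 forms. C7-O6 rises to a double bond, and N9-N8 drops to a single bond. The products are `O=CO` and `CN(C)NN`.

What does channel 2 do with the same two molecules? Here the change is `C/[N:8]=N/N.C[CH:7](O)[OH:6]>>C[CH2:7]O.C/[N+:8](=N/N)[O-:6]`. O6-H6 breaks and C7-H6 forms, C7-O6 breaks, and O6-N8 forms. The oxygen atom is handed to N8, and H6 takes its place on C7. The products are `CCO` and `C/[N+:8]([O-:6])=N/N`, the second drawn with a positive formal charge on N8 and a negative one on O6.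

Three things are open. How far has each bond changed at each saddle point? How high is each barrier? What separates the two transition states?

A word on the measures used: bond orders are Wiberg bond orders in the IAO basis and charges are IAO charges, at B3LYP-D3(BJ)/def2-SVP on the data set's geometries.

How far have the bonds of channel 1 changed? In the computed structure, on average the four forming and breaking bonds stand at 58% of their change in bond order at the transition state of channel 1. Among the single bonds, at the transition state of channel 1, C2-N8 is less advanced than H6-N9, and at the transition state of channel 1, C2-N8 is less advanced than C7-C2. For the oxygen-hydrogen bond, at the transition state of channel 1, O6-H6 is further along than C2-N8.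

How far have those of channel 2 changed? There, on average the four forming and breaking bonds stand at 45% of their change in bond order at the transition state of channel 2. For the new bond to nitrogen, at the transition state of channel 2, O6-N8 is less advanced than C7-H6, and O6-H6 is further along than O6-N8 at the transition state of channel 2. For the breaking bond at carbon, C7-O6 is further along than C7-H6 at the transition state of channel 2, and at the transition state of channel 2, O6-H6 is less advanced than C7-O6.

Where does each transition state stand between its two sides? By the calculation, the transition state is central in both channels. As to how evenly the bonds change, the synchronicity at the transition state of channel 1, 0.83, and that at the transition state of channel 2, 0.84, are about the same.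

Now the energies, and the convention comes with them: what follows is electronic energy at B3LYP-D3/TZVP in the gas phase wherever nothing else is named, with each barrier counted from the separate reactants, each as the data set optimised it on its own. The energies are the RGD1 data set's own, at B3LYP-D3/TZVP; the set assigned each saddle point to its reaction with a trained classifier and reports no path followed from any of them at a DFT level; bond orders and charges are ours, at B3LYP-D3(BJ)/def2-SVP on the data set's geometries.

How high are the barriers? The computed result is that going from channel 1 to channel 2 raises the barrier in electronic energy at B3LYP-D3/TZVP in the gas phase (above the separate reactants, each as the data set optimised it on its own) by 15.1 kcal/mol, from 69.2 kcal/mol to 84.3 kcal/mol. The verdict is that channel 1 has the lower barrier of the two channels told here.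

What of the product sides? According to the calculation, the reaction energy in electronic energy at B3LYP-D3/TZVP in the gas phase (between the molecules of the two sides, each as the data set optimised it on its own) on channel 2, 26.0 kcal/mol, is higher than that on channel 1, 7.8 kcal/mol.

O6 gives up H6 in both channels, but it keeps C7 in one and takes N8 in the other. How much charge does O6 carry at each transition state? In the charge analysis, the charge on O6 at the transition state of channel 2, -0.64 e, is more negative than that at the transition state of channel 1, -0.52 e.

Does the charge on O6 go along with the barrier in this pair?

In this pair the lower barrier in electronic energy at B3LYP-D3/TZVP in the gas phase goes with the less negative charge on O6 at the transition state.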